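`O=C/[CH:1]=[CH:4]/[CH:9]=[CH:3]/COC[CH:2]=[CH2:8]`

What exactly sits on the reacting atoms? C1 bears the aldehyde group and is doubly bonded to C4. C4 is singly bonded to C9, and C9 is doubly bonded to C3. C3 carries a methylene group that leads through the ether oxygen and a second methylene group to C2, and C2 is doubly bonded to C8, a methylene end. The step as drawn is `O=C/[CH:1]=[CH:4]/[CH:9]=[CH:3]/COC[CH:2]=[CH2:8]>>O=C[C@H:1]1[CH2:8][C@@H:2]2COC[C@H:3]2[CH:9]=[CH:4]1`. The step drawn here, read from left to right, is an intramolecular Diels-Alder reaction. C3-C2 and C1-C8 are the two bonds that form. C4-C1, C3-C9 and C2-C8 each drop to a single bond, and C9-C4 rises to a double bond. The product has a six-membered carbon ring fused to a five-membered ring that holds the ether oxygen. The transition state on this path is trans, and s-trans at the carbonyl group.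

The forecaster mistakenly reasoned that the aldehyde group would make C1 the most electrophilic carbon of the diene, though the group in fact makes C4 and the far end, C3, the electrophilic ones. It reasoned that C8 would be the more nucleophilic end of the alkene. It expected C1-C8 to change before C3-C2, since, on its mistaken view of the diene, C1 with C8 would be the better electronic match. The forecaster reasoned that the tether would hold C2 near C3, so no intermediate should form and the path should run in one stage. The forecaster judged that the unactivated alkene and the trans fusion would both push the barrier up. It expected a central transition state, midway between reactant and product.

Now to the calculation: what follows is electronic energy at B3LYP-D3(BJ)/def2-SVP in the gas phase, with each barrier counted from the minimum at the reactant end of the path, wherever nothing else is named. Bond orders are Wiberg bond orders in the IAO basis and charges are IAO charges.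

How far apart do C3 and C2, and C1 and C8, stand on the climb? At 2% of the stretch of the path in which the bonds change, the electronic energy at B3LYP-D3(BJ)/def2-SVP in the gas phase is 8.9 kcal/mol above the minimum at the reactant end of the path, with C3-C2 at 2.63 Å (bond order 0.06), C1-C8 at 2.82 Å (0.05).

Does any intermediate interrupt the way up? The blind forecast that the path would run in one stage holds: the path runs in one stage.

Where does the transition state lie? The transition state is reached at 48% of the stretch of the path in which the bonds change. The blind forecast that the transition state would be central does not hold: the two forming bonds have made 37% of their change in bond order at the transition state, on average: by that measure (under 40% early, over 60% late) it is early; where it lies on the way, in per cent of the stretch, is another measure.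

How high is the climb? The calculation has a 21.7 kcal/mol barrier at ωB97M-V/def2-TZVP//B3LYP-D3(BJ)/def2-SVP in the gas phase, in electronic energy, above the minimum at the reactant end of the path, beside a 17.7 kcal/mol barrier at B3LYP-D3(BJ)/def2-SVP in the gas phase, in electronic energy, above the minimum at the reactant end of the path. The blind forecast of 23.0 kcal/mol for the barrier in electronic energy above the minimum at the reactant end of the path at B3LYP-D3(BJ)/def2-SVP in the gas phase was 5.3 kcal/mol too high.

Do C3-C2 and C1-C8 change together or one after the other? C3-C2 is half changed at 54% of the stretch of the path in which the bonds change. C1-C8 is half changed at 59% of that stretch. The blind forecast that C1-C8 would change before C3-C2 along the path has the numbers leaning against it: they put C3-C2 ahead, though not by enough on every measure for a firm call.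

And what do C3-C2 and C1-C8 look like past the saddle point? At 75% of the stretch of the path in which the bonds change, the electronic energy at B3LYP-D3(BJ)/def2-SVP in the gas phase is 3.3 kcal/mol above the minimum at the reactant end of the path, with C3-C2 at 1.78 Å (bond order 0.80), C1-C8 at 2.04 Å (0.71).

The point at 75% of that stretch is not the path's end: its energy stands 33.4 kcal/mol above the minimum at the product end of the path. The calculation finds a reaction energy of -30.1 kcal/mol at B3LYP-D3(BJ)/def2-SVP in the gas phase, in electronic energy, between the minima at the two ends of the path.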